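`C1CC([NH2+:6][BH3-:3])C1.C[C:7](C(F)(F)F)=[O:5]>>C1CC([NH:6][BH2:3])C1.C[C@H:7](C(F)(F)F)[OH:5]`

`c1ccc([NH2+:6][BH3-:3])cc1.C[C:7](C(F)(F)F)=[O:5]>>c1ccc([NH:6][BH2:3])cc1.C[C@H:7](C(F)(F)F)[OH:5]`

The pair shown is made of two reactions of a single class: from left to right as drawn, a transfer of two hydrogens from an amine borane to a carbonyl group each time.

One group separates the two reactions: N6 bears a cyclobutyl ring in the cyclobutyl member and a phenyl ring in the phenyl member. The left-hand side of each reaction holds two molecules. The first is the amine borane, in which N6 carries the ring, H6 and a formal positive charge, while B3 is bonded to N6, carries H3 and two further hydrogens, and has a formal negative charge. The second is the same ketone in both members, with C7 doubly bonded to O5 and also bearing a methyl group and a trifluoromethyl group. The right-hand side again holds two molecules. In the first, N6 bears the ring, B3 and one hydrogen, B3 bears two hydrogens, and neither atom has a formal charge. The second is an alcohol. In both members the right-hand side has the new bonds H6-O5 and H3-C7, while H6-N6 and B3-H3 are gone. C7-O5 drops to a single bond. The varied ring sits directly on N6, an atom whose bonds change, and one ring carbon joins it to N6 on each side. B3 is the neighbour of N6 in the same molecule, and C7 and O5 stand in the other molecule on both sides.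

Either member's reaction energy is a difference between the separate, relaxed molecules of the two sides: right-hand side less left-hand side; lower means more negative or less positive, and a lower member is named only where the two differ by more than 1.0 kcal/mol; in the solvent model no structure is relaxed again: reactants and products stand as optimised in the gas phase; only the medium changes; the reaction energies stay electronic and at B3LYP-D3(BJ)/def2-SVP.

In the gas phase the reaction energy of the cyclobutyl member is -26.4 kcal/mol and that of the phenyl member -31.2 kcal/mol, so that the phenyl member lies 4.8 kcal/mol lower.

In a conductor-like polarizable continuum model of acetonitrile, -17.9 kcal/mol is computed as the reaction energy of the cyclobutyl member, -22.6 kcal/mol as that of the phenyl member; the difference comes to 4.7 kcal/mol, and the lower value belongs to the phenyl member.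

Run the phenyl member's reaction forwards and the cyclobutyl member's backwards, on paper: the energy of that exchange is the phenyl member's reaction energy less the cyclobutyl member's.

As the medium changes, the cyclobutyl member's reaction energy shifts by +8.5 kcal/mol, the phenyl member's by +8.6 kcal/mol; with its sign, the difference is -4.8 kcal/mol before and -4.7 kcal/mol after the change, 0.1 kcal/mol apart.

From 249 reactions of this class 271 pairs were formed and counted: one reaction energy shifts by 10.4 kcal/mol and a pair's difference by 0.6 kcal/mol (median sizes); in eight pairs out of ten the difference changes by 1.3 kcal/mol at most; a lower member can be named in the gas phase in 198 pairs: in the conductor-like model of acetonitrile the same member is lower in 183, the other in 1, and the call is too close in 14; this pair was itself counted.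

For a pair of the class that was not counted, the difference in the gas phase is kept as the estimate in the conductor-like model of acetonitrile, with 1.3 kcal/mol either way covering eight cases out of ten; the lower member stays the lower in 183 of 198 pairs that can be ranked; single reaction energies are shifted at least twice as much, 10.4 kcal/mol against 0.6 kcal/mol in the median; the accuracy of the continuum model is not what these counts test.

For this pair the rule is off by 0.1 kcal/mol, a miss within the 1.3 kcal/mol that covers eight pairs in ten; the phenyl member stays the lower member, in the gas phase and in the conductor-like model of acetonitrile.

How often such an estimate holds was counted on some computed cases of the class; for further cases it may hold less often.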